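`CCO[C:8]1=[C:3](C(=O)OC)[C@@H:1]2O[C@H:6]1[CH:2]=[CH:5]2`

An ethoxy group on C8 and a methyl ester group on C3 stand next to the reacting atoms of the bridged reactant `CCO[C:8]1=[C:3](C(=O)OC)[C@@H:1]2O[C@H:6]1[CH:2]=[CH:5]2`, and the product side of the drawing holds `CCO[c:8]1[c:3](C(=O)OC)[cH:1]o[cH:6]1` beside `[CH:5]#[CH:2]`. As drawn, from left to right, this step is a retro-Diels-Alder loss of an alkyne from a 7-oxanorbornadiene to a furan.

The reactant is a single molecule: a six-membered carbon ring of C1, C3, C8, C6, C2 and C5, with one oxygen atom bridging C1 and C6. Its two drawn double bonds are C3-C8, which carries both substituents, and C2-C5, which carries one hydrogen at each end. C1 and C6 each bear one hydrogen. C1 is bonded to the ester-bearing C3 and C6 to the ethoxy-bearing C8, and these two bridgehead carbons differ as drawn.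

Two bonds break, C1-C5 and C6-C2, and no pair of atoms that was apart in the reactant is joined in the products. C2 and C5 end as the two carbons of the unsubstituted alkyne, where their double bond of the reactant is drawn as a triple bond. C1, C3, C8, C6 and the oxygen atom make up the five-membered furan ring, a ring with the ester and the ethoxy group on adjacent carbons. Written with localised double bonds, that ring has C1-C3 and C8-C6 as double bonds, while C3-C8 drops to a single bond.

The class is one in which one molecule becomes two; everything here is at B3LYP-D3(BJ)/def2-SVP in the gas phase, the geometries and harmonic frequencies too; both reaction energies are differences between the separate, relaxed molecules of the two sides, product side less reactant side; free energies are for ideal gases at 298.15 K, each species at 1 atm. In electronic energy the reaction energy is 24.5 kcal/mol, in free energy 8.8 kcal/mol: this step's correction comes to -15.7 kcal/mol. One molecule ends as two, so vibration has turned into free motion: the entropy term alone comes to -12.7 kcal/mol; zero-point energy and thermal enthalpy make up the other -3.0 kcal/mol of the correction. Taking every class together, over 8,144 computed steps in which one molecule becomes two, none larger than 24 non-hydrogen atoms, the correction has a median of -15.1 kcal/mol, and four in five lie between -17.1 kcal/mol and -13.3 kcal/mol; where no class is known, take 15.1 kcal/mol off the electronic reaction energy and keep a margin of 2.0 kcal/mol. That margin comes from the steps counted, most of which lose a small molecule, and does not hold for every class: many steps that split a molecule take off about 18 kcal/mol. -15.6 kcal/mol is the median correction of 242 counted steps of this one class; four in five of them lie from -17.3 kcal/mol to -14.8 kcal/mol; this step's own correction lies inside that range. The class's rule gives a further step's reaction energy in free energy as its electronic reaction energy less 15.6 kcal/mol, give or take 1.7 kcal/mol, as far as that range reaches from the median; the margins told here describe the correction's spread, not the reaction energy's accuracy. This step by the coarser rule: 9.4 kcal/mol, against 8.8 kcal/mol from the calculation, a gap of 0.6 kcal/mol, inside that rule's margin of 2.0 kcal/mol. By the class's median, 24.5 kcal/mol less 15.6 kcal/mol, the estimate for this step is 8.9 kcal/mol: a gap of 0.1 kcal/mol to the computed 8.8 kcal/mol, inside the class's margin of 1.7 kcal/mol; here the class's rule comes nearer.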